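`C[CH2:5][CH:3](O)[NH:2][CH:4](O)O`

Student: Which bonds change when this molecule gives off ethane, and what does each reacting atom end up with?

Tutor: Start with what is drawn. N2 carries one hydrogen and links two carbons, C3 and C4. C3 bears a hydroxyl group, a hydrogen and an ethyl group, whose methylene end is C5. C4 bears two hydroxyl groups and the hydrogen H4. The reaction as drawn is `C[CH2:5][CH:3](O)[NH:2][CH:4](O)O>>O[C-:4](O)/[NH+:2]=[CH:3]\O.C[CH3:5]`. Steps of two public data sets, computed anew, with the same pattern of forming, breaking and order-changing bonds between the same elements make up its class.

Now read across the arrow. On the left stands one neutral open-chain molecule, and on the right stand two species. One bond forms and two break. C3-C5 breaks, so the ethyl group leaves C3. C4-H4 breaks, so H4 leaves C4. C5-H4 forms in the same step, so the ethyl fragment takes up H4 and departs as ethane. The methyl carbon stays attached to C5 throughout. C4-N2 is drawn as a single bond on both sides of the arrow.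

The other product keeps the chain of C3, N2 and C4. New in it is a double bond from nitrogen to C3, which now bears its hydroxyl group, its hydrogen and no carbon substituent. N2 is drawn with a formal positive charge and keeps its hydrogen. C4 is drawn with a formal negative charge and bears its two hydroxyl groups and no hydrogen. The two formal charges sit on neighbouring atoms, and this species as a whole is neutral.

Gas phase, electronic energies, barriers from the minimum at the reactant end of the path; the geometries come from B3LYP-D3(BJ)/def2-SVP. +0.3 kcal/mol: by so much this step's barrier moves from M06-2X/def2-TZVP, 92.1 kcal/mol, to ωB97M-V/def2-TZVP, 92.4 kcal/mol. That move has a median of +0.3 kcal/mol in its class (48 steps computed alike) and runs from -0.4 kcal/mol to +1.1 kcal/mol in eight of ten: this step lies inside that span. The class's median move, +0.3 kcal/mol, is small: what counts on a next step of this class computed alike is the allowance: the barrier at M06-2X/def2-TZVP with the median added came within 0.8 kcal/mol of the barrier at ωB97M-V/def2-TZVP in eight of ten or more of these steps. For this step the sum is 92.4 kcal/mol and the barrier at ωB97M-V/def2-TZVP 92.4 kcal/mol: 0.0 kcal/mol apart, within the allowance; with nothing added the two barriers lie 0.3 kcal/mol apart; this step is itself among the 48 steps counted.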